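`C[C:9](=[O:8])[C@@H:4](c1ccncc1)[SiH:5](C)C>>C/[C:9]([O:8][SiH:5](C)C)=[CH:4]\c1ccncc1`

`COC(OC)[C@@H:4]([C:9](C)=[O:8])[SiH:5](C)C>>COC(OC)/[CH:4]=[C:9](\C)[O:8][SiH:5](C)C`

The two reactions shown share their class: either one, taken from left to right as drawn, is a 1,3-shift of a silyl group from carbon to oxygen.

The single change between the two structures is the group on C4: a 4-pyridyl ring in the 4-pyridyl member, a carbon with two methoxy groups and one hydrogen in the dimethoxymethyl member. The left-hand side of each reaction is a methyl ketone with a silyl group on the carbon next to the carbonyl: C9 is the carbonyl carbon, double-bonded to O8 and bearing the methyl group, and its neighbour C4 holds one hydrogen, the varied group and Si5, a silicon with two methyl groups and one hydrogen. The right-hand side of each is a silyl enol ether. In both reactions Si5-O8 forms and Si5-C4 breaks, C4-C9 rises to a double bond, and C9-O8 drops to a single bond. The varied group stands directly on C4, an atom whose bonds change, on both sides of each reaction. In the 4-pyridyl member the ring nitrogen lies opposite the ring carbon bonded to C4, and in the dimethoxymethyl member the two methoxy oxygens sit on the carbon bonded to C4.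

Reactants and products keep the structures optimised at B3LYP-D3(BJ)/def2-SVP, at whichever level their energy is computed; reaction energies are ranked with their signs, the more negative being the lower, and not ranked at 1.0 kcal/mol or less apart; the reaction energies compared are electronic ones, for the gas phase; one definition serves both members: right-hand side less left-hand side, taken between the reactant and the product, each at its lowest located minimum.

At B3LYP/def2-SVP the 4-pyridyl member shows a reaction energy of -12.4 kcal/mol, the dimethoxymethyl member one of -7.1 kcal/mol; the 4-pyridyl member's reaction energy is the lower of the two, by 5.3 kcal/mol.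

The reaction energies at B3LYP-D3(BJ)/def2-SVP are -8.4 kcal/mol (the 4-pyridyl member) and -4.3 kcal/mol (the dimethoxymethyl member): a difference of 4.1 kcal/mol, and the 4-pyridyl member lies lower.

Subtracting the 4-pyridyl member's reaction energy from the dimethoxymethyl member's gives the energy of a formal exchange: the dimethoxymethyl member's reaction forwards, the 4-pyridyl member's backwards.

Putting B3LYP-D3(BJ)/def2-SVP in place of B3LYP/def2-SVP shifts the 4-pyridyl member's reaction energy by +4.0 kcal/mol and the dimethoxymethyl member's by +2.8 kcal/mol; the difference was +5.3 kcal/mol and becomes +4.1 kcal/mol: a change of 1.2 kcal/mol.

From 185 reactions of this class 196 pairs were formed and counted: the median shift of a reaction energy is 1.4 kcal/mol in size, the median change of a difference 0.6 kcal/mol; eight in ten differences change by 1.4 kcal/mol or less; for the 156 pairs that can be ranked at B3LYP/def2-SVP, the ranking at B3LYP-D3(BJ)/def2-SVP is the same in 135, reversed in none and too close to call in 21; this pair was itself counted for the class.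

Looking ahead to the next pair of this class, no correction is applied: the difference at B3LYP/def2-SVP is taken over at B3LYP-D3(BJ)/def2-SVP, and eight times out of ten that misses by 1.4 kcal/mol or less; the lower member stays the lower in 135 of 156 pairs that can be ranked; a difference changes by 0.6 kcal/mol in the median, a reaction energy on its own shifts by 1.4 kcal/mol: at least twice as much; the accuracy of either level is not what these counts test.

The rule, applied to this pair, misses by 1.2 kcal/mol, within the 1.4 kcal/mol allowed; the 4-pyridyl member stays the lower member, at B3LYP/def2-SVP and at B3LYP-D3(BJ)/def2-SVP.

How often such an estimate holds was counted on some computed cases of the class; for further cases it may hold less often.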